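`COC(=O)[N:3]=[N+:1]=[N-:9].FC(F)C[C:8]#[CH:4]>>COC(=O)[n:3]1[n:1][n:9][c:8](CC(F)F)[cH:4]1`

`COC(=O)[N:3]=[N+:1]=[N-:9].FC(F)(F)OC[C:8]#[CH:4]>>COC(=O)[n:3]1[n:1][n:9][c:8](COC(F)(F)F)[cH:4]1`

Each of the two reactions drawn here, read from left to right, is a 1,3-dipolar cycloaddition of an azide to an alkyne.

In both reactions the azide is one and the same molecule. A methoxycarbonyl group stands on N3, and the chain of three nitrogen atoms runs from N3 through N1 to N9, with a formal positive charge on N1 and a formal negative charge on N9. The partner in both reactions is a terminal alkyne: C4 carries a hydrogen atom, and C8 carries a methylene group. Two bonds form in each reaction, N3-C4 and N9-C8, and they are the same two bonds in both members. No atom parts from its neighbour: N1-N9, drawn double in the azide, and C4-C8, drawn triple in the alkyne, remain as bonds of the new ring.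

The one group that is changed hangs on the methylene. In the difluoromethyl member that carbon bears the difluoromethyl group; in the trifluoromethoxy member it bears the trifluoromethoxy group, attached through its oxygen atom. The changed group therefore stands on no reacting atom but on a neighbour of one: the methylene lies between it and C8, two bonds away.

Each product is a triazole, a five-membered ring of three nitrogen atoms and two carbon atoms. The ring keeps the methoxycarbonyl group on N3 and the hydrogen atom on C4, and the side chain of the alkyne stays on C8, which is bonded to N9.

Both media use one set of geometries, optimised in the gas phase; electronic energy and the level B3LYP-D3(BJ)/def2-SVP apply to every barrier here; which barrier is the lower is said only for gaps over 1.0 kcal/mol; the two barriers have the same kind of zero: the separated molecules.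

In the gas phase the calculation gives 13.6 kcal/mol for the difluoromethyl member and 12.2 kcal/mol for the trifluoromethoxy member; the trifluoromethoxy member's is the lower by 1.4 kcal/mol.

In a conductor-like polarizable continuum model of acetonitrile, the difluoromethyl member has a barrier of 16.2 kcal/mol and the trifluoromethoxy member one of 14.7 kcal/mol; between the two lies a gap of 1.5 kcal/mol, the trifluoromethoxy member being the lower.

Between the gas phase and the conductor-like model of acetonitrile the two barriers move by +2.6 kcal/mol (the difluoromethyl member) and +2.5 kcal/mol (the trifluoromethoxy member); with its sign, as the trifluoromethoxy member's barrier less the difluoromethyl member's, the gap reads -1.4 kcal/mol and then -1.5 kcal/mol: a move of 0.1 kcal/mol.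

Among 510 counted pairs that 385 reactions of the class form, a barrier's move has a median size of 1.9 kcal/mol, a gap's move one of 0.3 kcal/mol, and eight of ten gaps move by no more than 0.9 kcal/mol; counted over the 267 pairs whose gap is called in the gas phase: the same order in the conductor-like model of acetonitrile in 222, the other order in none, too close to call in 45; the count takes in this pair too.

As for a further pair of this class, the gap in the gas phase carries over to the conductor-like model of acetonitrile as it is, within 0.9 kcal/mol in eight cases of ten; the barriers themselves move at least twice as far: 1.9 kcal/mol in the median against 0.3 kcal/mol; the 0.9 kcal/mol comes from the spread of the gaps' moves and says nothing of the error of the continuum model.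

The gap of this pair moves by 0.1 kcal/mol, which lies within the 0.9 kcal/mol that covers eight cases of ten; and the order stands: the lower barrier is the trifluoromethoxy member's in the gas phase and in the conductor-like model of acetonitrile.

How often such an estimate holds was counted on some computed cases of the class; for further cases it may hold less often.

B3LYP-D3(BJ)/def2-SVP puts the gas-phase barriers too low: on the same geometries ωB97M-V/def2-TZVP gives 20.8 kcal/mol for the difluoromethyl member and 19.0 kcal/mol for the trifluoromethoxy member.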